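Two drawings, one difference. The diene `[CH2:3]=[CH:5][C:9](=[CH2:6])C` carries a methyl group on C9, and the diene `[CH2:3]=[CH:5][C:9](=[CH2:6])C#N` carries a cyano group on the same carbon. Both meet the same alkene, `CO/[CH:2]=[CH:8]/C#N`, with a methoxy group on C2 and a cyano group on C8. C3-C8 and C6-C2 are the two new bonds, and they close a six-membered ring. C3-C5, C9-C6 and C8-C2 drop to single bonds, and C5-C9 rises to a double bond. The changed group sits on a carbon that takes on no new bond, directly beside C6, one end of the diene, and beside C5 in its middle.

What should such a group do to the barrier? The forecaster reasoned that the methyl diene would be matched to the alkene only moderately. The methoxy group on C2 should blunt the pull of the cyano group on C8, and the methyl group on C9 should add only a little push. With a cyano group on C9 the forecaster expected the polarity of the pairing to invert. The alkene would then supply electron density from C8 into C3, and the cyano group on C9 should lower the acceptor orbital of the diene by more than a methyl group would raise the donor orbital. The forecaster concluded that the cyano member would have the lower barrier, and it guessed a size for the gap.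

What follows is electronic energy at ωB97M-V/def2-TZVP on geometries from B3LYP-D3(BJ)/def2-SVP in the gas phase wherever nothing else is named, with each barrier counted from the separated molecules. The blind forecast that the cyano member would have the lower barrier holds: the barrier in electronic energy above the separated molecules at ωB97M-V/def2-TZVP//B3LYP-D3(BJ)/def2-SVP in the gas phase for the cyano member, 21.3 kcal/mol, is lower than that for the methyl member, 26.1 kcal/mol. On the size of the gap, the blind forecast of 2.5 kcal/mol for the gap by which the cyano member would lie below the other, both barriers taken in electronic energy above the separated molecules at ωB97M-V/def2-TZVP//B3LYP-D3(BJ)/def2-SVP in the gas phase, came out 2.3 kcal/mol too small. In the calculation, the barrier in electronic energy above the separated molecules at ωB97M-V/def2-TZVP//B3LYP-D3(BJ)/def2-SVP in the gas phase of the cyano member lies 4.8 kcal/mol below that of the methyl member.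

Now the transition states, one bond at a time. The group on C9 is attached right beside C6. The bond to look at next is C6-C2. In the optimised structures, C6-C2 at the transition state of the methyl member, 2.08 Å, is shorter than that bond at the transition state of the cyano member, 2.20 Å. The other new bond, C3-C8, lies at the opposite end of the diene from C9. Here C3-C8 at the transition state of the methyl member, 2.35 Å, is longer than that bond at the transition state of the cyano member, 2.28 Å.

How far have the two new bonds come in each member? By bond order is meant the Wiberg bond order in the IAO basis, at B3LYP-D3(BJ)/def2-SVP. The mean share of their change in bond order that the two forming bonds have made at the transition state of the methyl member, 39%, and that at the transition state of the cyano member, 37%, are about the same. The transition state is early in both members. How evenly do the two new bonds form in each member? The calculation finds that the synchronicity at the transition state of the cyano member, 0.97, is larger than that at the transition state of the methyl member, 0.84.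

At the end of the step, the reaction energy in electronic energy between the separate, relaxed molecules of the two sides at ωB97M-V/def2-TZVP//B3LYP-D3(BJ)/def2-SVP in the gas phase for the methyl member, -41.8 kcal/mol, and that for the cyano member, -42.4 kcal/mol, are about the same. The barrier in electronic energy above the separated molecules at B3LYP-D3(BJ)/def2-SVP in the gas phase for the methyl member, 20.0 kcal/mol, is higher than that for the cyano member, 15.3 kcal/mol.

Does the C3-C8 distance at the transition state go along with the barrier here?

In this pair the lower barrier in electronic energy above the separated molecules at ωB97M-V/def2-TZVP//B3LYP-D3(BJ)/def2-SVP in the gas phase goes with the shorter C3-C8 distance at the transition state.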